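`O=c1o[cH:7][cH:2][cH:9][cH:1]1.C1CC1[CH:5]=[CH2:8]>>O=C1O[C@@H:7]2[CH:2]=[CH:9][C@H:1]1[C@@H:5](C1CC1)[CH2:8]2`

`O=c1o[cH:7][cH:2][cH:9][cH:1]1.c1csc([CH:5]=[CH2:8])n1>>O=C1O[C@@H:7]2[CH:2]=[CH:9][C@H:1]1[C@@H:5](c1nccs1)[CH2:8]2`

The pair shown is made of two reactions of a single class: from left to right as drawn, a Diels-Alder reaction of a 2-pyrone with an alkene each time.

The cyclopropyl member carries a cyclopropyl group where the thiazol-2-yl member carries a thiazol-2-yl group, and that is the single change between the two structures. On the left-hand side of each reaction stand two separate molecules: the pyrone, identical in both members, and an alkene bearing the group. In the pyrone, C7 is the ring carbon bonded to the ring oxygen and C1 is the ring carbon bonded to the carbonyl carbon, with C2 and C9 between them. The alkene has C5, which bears the group, double-bonded to the methylene end C8. On the right-hand side of each reaction stands one molecule, in which the carbonyl carbon and the ring oxygen form a bridge between C1 and C7. It has two bonds that the left-hand side lacks: C1-C5 and C7-C8. No bond is gone outright. C5-C8, C1-C9 and C2-C7 each drop to a single bond, and C9-C2 rises to a double bond. In the cyclopropyl member the group is joined to C5 through a carbon of its three-membered ring; in the thiazol-2-yl member, through the ring carbon between nitrogen and sulfur. On both sides the group stands directly on C5, an atom whose bonds change, and next to C8.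

What is compared throughout is the electronic reaction energy at B3LYP-D3(BJ)/def2-SVP; in the solvent model no structure is relaxed again: reactants and products stand as optimised in the gas phase; for both members the reaction energy is taken between the separate, relaxed molecules of the two sides, right-hand side less left-hand side; reaction energies are ranked with their signs, the more negative being the lower, and not ranked at 1.0 kcal/mol or less apart.

For the reaction energy in the gas phase the calculation returns -25.6 kcal/mol for the cyclopropyl member and -24.3 kcal/mol for the thiazol-2-yl member; the difference comes to 1.3 kcal/mol, and the lower value belongs to the cyclopropyl member.

In a conductor-like polarizable continuum model of acetonitrile the cyclopropyl member shows a reaction energy of -24.7 kcal/mol, the thiazol-2-yl member one of -23.1 kcal/mol: the cyclopropyl member is lower in reaction energy by 1.6 kcal/mol.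

Subtracting the cyclopropyl member's reaction energy from the thiazol-2-yl member's gives the energy of a formal exchange: the thiazol-2-yl member's reaction forwards, the cyclopropyl member's backwards.

The cyclopropyl member's reaction energy shifts by +0.9 kcal/mol between the gas phase and the conductor-like model of acetonitrile; the thiazol-2-yl member's shifts by +1.2 kcal/mol; with its sign, the difference is +1.3 kcal/mol before and +1.6 kcal/mol after the change, 0.3 kcal/mol apart.

In this class, where 178 pairs of 125 reactions are counted, the median shift of a reaction energy is 1.0 kcal/mol in size, the median change of a difference 0.4 kcal/mol; eight in ten differences change by 0.8 kcal/mol or less; of 124 pairs with a lower member in the gas phase, that member is still the lower in the conductor-like model of acetonitrile in 115, the other one in none, and the call is too close in 9; this pair was itself counted.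

For a pair of the class that was not counted, take the difference as it stands in the gas phase and use that value in the conductor-like model of acetonitrile: eight pairs out of ten stay within 0.8 kcal/mol; of the 124 ranked pairs the ranking survives in 115; single reaction energies are shifted at least twice as much, 1.0 kcal/mol against 0.4 kcal/mol in the median; the accuracy of the continuum model is not what these counts test.

In this pair the difference changes by 0.3 kcal/mol, within the rule's 0.8 kcal/mol; and the cyclopropyl member keeps the lower reaction energy from the gas phase to the conductor-like model of acetonitrile.

How often such an estimate holds was counted on some computed cases of the class; for further cases it may hold less often.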